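`C/[C:1](O)=[C:5](\C)[C:7](=[O:8])[O:6]O`

Hydroxyl and methyl groups sit on C1, and a methyl group sits on C5, next to the peroxy acid carbon C7, in the step `C/[C:1](O)=[C:5](\C)[C:7](=[O:8])[O:6]O>>C[C:1](O)([O:6]O)[C:5](C)=[C:7]=[O:8]`. The class of this step gathers steps that start from one molecule, drawn from two public data sets and recomputed at one level, in each of which, as here, a carbon-oxygen bond forms, a carbon-oxygen bond breaks, a carbon-carbon single bond becomes a double bond and a carbon-carbon double bond becomes a single bond. The class takes in which changing bonds share an atom and leaves out all else in a structure; in size the members go up to 10 non-hydrogen atoms. The reactant is an unsaturated peroxy acid with an enol unit: C1 and C5 are joined by a double bond, and C5 carries C7, which bears the carbonyl oxygen O8 and the inner oxygen O6 of the peroxy group. The terminal oxygen of that group carries a hydrogen atom. The product is an isomer of the reactant, reached within the one molecule. O6 passes from C7 to C1 and takes the terminal oxygen with it. C1-O6 forms, and C7-O6 breaks. C1-C5 drops to a single bond, and C7-C5 rises to a double bond. At the saddle point C1, C5, C7 and O6 form a four-membered ring, and O8 lies outside it. The product is a ketene, and C1 is now a saturated carbon bearing hydroxyl, methyl and hydroperoxy groups alongside C5. In this class one molecule passes through the saddle point; its barriers here are measured from the minimum at the reactant end of the path, at B3LYP-D3(BJ)/def2-SVP, on that level's own geometries and harmonic frequencies, the gas ideal at 1 atm, 298.15 K. From electronic to Gibbs free energy a barrier adds three changes: zero-point energy, thermal enthalpy, and entropy times minus the temperature. In electronic energy the barrier is 47.9 kcal/mol, in free energy 46.5 kcal/mol: this step's correction comes to -1.4 kcal/mol. 284 steps of the class are counted: their median correction is -2.2 kcal/mol, and four of five run from -3.3 kcal/mol to -0.7 kcal/mol; this step's correction lies inside that range. For a further step of the class: its electronic barrier less 2.2 kcal/mol, margin 1.5 kcal/mol: enough in at least four of five counted steps. The rule's answer for this step is 45.7 kcal/mol, the calculated barrier 46.5 kcal/mol; they part by 0.8 kcal/mol: inside the margin.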